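How far along its path does the saddle point lie when acetic acid adds to this carbodiimide, and does this step stand with the others of its class?

Let us take the reaction as drawn, `C1CC1N=[C:4]=[N:9]C1CC1.C[C:1](=[O:6])[OH:2]>>C[C:1]([O:6]/[C:4](=N\C1CC1)[NH:9]C1CC1)=[O:2]`, and start with what sits on the reacting atoms. On the left stand two molecules. The carbodiimide carbon C4 carries no hydrogen and no carbon group: its two neighbours are nitrogens, N9 and an unlabelled second nitrogen, and it is double-bonded to each. Each nitrogen bears one cyclopropyl group, so the two ends of the molecule are drawn alike, and N9 is simply the nitrogen that the labels pick out. In acetic acid, C1 bears a methyl group, the carbonyl oxygen O6 and the hydroxyl oxygen O2, and O2 bears H2.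

The step drawn here, read from left to right, is an addition of a carboxylic acid to a carbodiimide over a ring of six, giving the O-acylisourea.

Now follow the atoms one at a time. H2 leaves O2, so O2-H2 breaks, and the N-H bond N9-H2 forms. O6 becomes joined to C4, and C4-O6 is the other new bond. Two bonds form and one breaks, all in the same step. The drawn structures then call for changes among the bonds that stay: N9-C4 drops to a single bond, O6-C1 drops to a single bond, and C1-O2 rises to a double bond. Notice what happens to the two oxygens of the acid. The one that held the hydrogen ends as the carbonyl oxygen of the product, and the one that was the carbonyl oxygen ends as the bridge between C1 and C4. In the product, C4 has three neighbours: O6, then N9, which now bears the former H2 and its cyclopropyl group, and the second nitrogen, to which C4 keeps its double bond. The methyl group stays on C1 and both cyclopropyl groups stay on their nitrogens.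

At B3LYP-D3(BJ)/def2-SVP in the gas phase: electronic energies, counted from the complex of the two partners; a bond's progress is the share made of its change in Wiberg bond order between the path's two ends. 15.6 kcal/mol up to the saddle point, -3.1 kcal/mol from end to end of the path. The saddle point in numbers: N9-H2 1.13 Å (bond order 0.59), C4-O6 2.13 Å (bond order 0.21) and O2-H2 1.40 Å (bond order 0.28). The 47 steps of its class, computed alike, have a median of 48% for how far the three forming and breaking bonds have come at the saddle point, and eight of ten lie between 43% and 51%; here it is 51% on the mean: this step lies at the upper edge of that span, within a point of its end. Of these steps the half with a reaction energy of -5.9 kcal/mol or under has its saddle points at a median of 47%, the other half at 50%: in this class the bonds have come less far at the saddle points of the more downhill steps; this step is of the less downhill half. Its class beside two others computed alike, in the order of their median reaction energies; each gives that median and the median of how far the bonds have come at the saddle points: a 1,3-dipolar cycloaddition of a diazo compound to an alkyne, 277 steps: -44.4 kcal/mol, 26%; a 1,4-shift of a hydrogen from the syn alkyl group of a carbonyl oxide to its end oxygen, 54 steps: -17.3 kcal/mol, 44%; this step's class, 47 steps: -5.9 kcal/mol, 48%. Eight of ten or more of the steps of this step's class keep within 5 points of its median; allow for as much on a next step of the class; less far the more downhill that next step is.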